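`[CH2:6]=[CH2:7].O=[CH:5]O`

Two bonds have to form, C6-H5 and C7-C5, and one has to break, C5-H5, while C7-C6 drops to a single bond. H5 thus passes from C5 to C6, and C5 becomes joined to C7. At the transition state the reacting atoms C5, H5, C6 and C7 form a ring of four atoms, in every member of the series. The step of the hydroxy member, written with its labels, is `[CH2:6]=[CH2:7].O=[CH:5]O>>O=[C:5](O)[CH2:7][CH3:6]`. One partner is the same throughout, `[CH2:6]=[CH2:7]`, and its two carbons are C6 and C7. The other partner changes with the group on C5, the carbon that gives up H5 and takes up C7: `O=[CH:5]O` carries the hydroxy group, `CN[CH:5]=O` the methylamino group, `[CH2:5]=O` a hydrogen, and `O=[CH:5]NO` the hydroxyamino group. The varied group thus stands directly on a reacting atom. As drawn, the members fall into three sets by the atom that binds this group to C5: oxygen for the hydroxy member, nitrogen for the methylamino and hydroxyamino members, and hydrogen for the hydrogen member, where C5 bears a second hydrogen beside H5. The two nitrogen groups differ in what else stands on nitrogen, a methyl group in one and a hydroxy group in the other. In all four, C5 keeps its doubly bonded oxygen.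

How high is the climb to this ring of four atoms in each member? What follows is electronic energy at ωB97M-V/def2-TZVP on geometries from B3LYP-D3(BJ)/def2-SVP in the gas phase wherever nothing else is named, with each barrier counted from the complex of the two partners. The four transition states line up in rising order of the barrier in electronic energy above the complex of the two partners at ωB97M-V/def2-TZVP//B3LYP-D3(BJ)/def2-SVP in the gas phase: the hydrogen member, 49.3 kcal/mol; the hydroxyamino member, 73.6 kcal/mol; the methylamino member, 75.6 kcal/mol; the hydroxy member, 79.6 kcal/mol. These four values span a range of 30.3 kcal/mol between the lowest and the highest value of the barrier in electronic energy above the complex of the two partners at ωB97M-V/def2-TZVP//B3LYP-D3(BJ)/def2-SVP in the gas phase in the series.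

What does the ring look like at the saddle point, and how far has each bond come? Bond orders are Wiberg bond orders in the IAO basis and charges are IAO charges, at B3LYP-D3(BJ)/def2-SVP. How long is the new bond to H5? In rising order of the length of C6-H5 at the transition state: the hydroxy member, 1.56 Å, and the methylamino member, 1.56 Å, about the same; the hydroxyamino member, 1.61 Å, and the hydrogen member, 1.62 Å, about the same. Which members stand early on the path, and which stand central? The transition state of the hydrogen member is early, and the transition state of the methylamino member is early. The transition state of the hydroxy member is central, and the transition state of the hydroxyamino member is central. Which of the two new bonds has come further? At the transition state of the hydrogen member, C7-C5 is further along than C6-H5, and at the transition state of the hydroxyamino member, C7-C5 is further along than C6-H5. C7-C5 is further along than C6-H5 at the transition state of the hydroxy member, and at the transition state of the methylamino member, C7-C5 is further along than C6-H5.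

The products keep the group on C5, now joined to C7: `[CH3:6][CH2:7][C:5](=O)O`, `[CH3:6][CH2:7][C:5](=O)NC`, `[CH3:6][CH2:7][CH:5]=O` and `[CH3:6][CH2:7][C:5](=O)NO`. These ends of the path stand in rising order of the reaction energy in electronic energy between the minima at the two ends of the path at ωB97M-V/def2-TZVP//B3LYP-D3(BJ)/def2-SVP in the gas phase: the hydrogen member, -33.1 kcal/mol; the hydroxyamino member, -31.5 kcal/mol; the hydroxy member, -29.1 kcal/mol, and the methylamino member, -28.3 kcal/mol, about the same. Does the reaction energy go along with the barrier here? Among the four members, in every pair that differs in both, the lower barrier in electronic energy above the complex of the two partners at ωB97M-V/def2-TZVP//B3LYP-D3(BJ)/def2-SVP in the gas phase goes with the lower reaction energy between the minima at the two ends of the path; in one further pair the barrier differs though the reaction energy does not. The next quantity is the charge that C5 carries at the transition state. In rising order of the charge on C5 at the transition state: the hydrogen member, 0.15 e; the hydroxyamino member, 0.35 e, and the methylamino member, 0.35 e, about the same; the hydroxy member, 0.44 e. Does the charge on C5 go along with the barrier? Among the four members, in every pair that differs in both, the lower barrier in electronic energy above the complex of the two partners at ωB97M-V/def2-TZVP//B3LYP-D3(BJ)/def2-SVP in the gas phase goes with the less positive charge on C5 at the transition state; in one further pair the barrier differs though that charge does not.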